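The question is which bonds change, and at what cost in energy, in the step `c1cncc(-c2ccc[n:7][c:1]2[N:2]=[N+:4]=[N-:6])c1>>c1cncc(-c2ccc[n:7]3[n:6][n:4][n:2][c:1]23)c1`. C1 of the pyridine ring bears the azide group through N2 and stands beside the ring nitrogen N7. The ring atom on the other side of C1 bears a second pyridine ring. The step drawn here, read from left to right, is an azide-tetrazole ring closure. N7-N6 forms between the ring nitrogen and the terminal azide nitrogen, and no drawn bond breaks. The product holds a five-membered ring fused to the pyridine ring.

From the structures, one would expect the azide chain to bend at N4 and swing N6 toward the lone pair of N7. The forecaster reasoned that the barrier would come mainly from this bending, from lost conjugation along the azide and from N7 reorganising to give up its lone pair. The forecaster assumed that the reactant would already sit in the reactive conformer, and it expected only a small upward nudge from the remote second pyridine ring. The forecaster judged N7 to be a moderately good nucleophilic centre and expected the new bond to be still long at the transition state.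

The optimised saddle point has N7-N6 at 2.02 Å at the transition state, set against N7-N6 at 1.35 Å at the product end of the path. On this distance, the blind forecast of 1.95 Å for N7-N6 at the transition state is 0.07 Å shorter than the calculated value and counts as a hit. Charges are IAO charges and bond orders are Wiberg bond orders in the IAO basis, at B3LYP-D3(BJ)/def2-SVP. The same structure shows an N7-N6 bond order of 0.42 at the transition state, a C1-N2 bond order of 1.16 and an N4-N6 bond order of 2.12. How far along the path does it lie? N7-N6 has covered 34% of the way to its product bond order, and the saddle point is early. Along the path the bonds change in one stage.

How high is the step? Here unless something else is named, an energy here is an electronic energy at B3LYP-D3(BJ)/def2-TZVP on geometries from B3LYP-D3(BJ)/def2-SVP in the gas phase, and a barrier is counted from the reactant at its lowest located minimum. The calculation gives a barrier of 19.5 kcal/mol in electronic energy above the reactant at its lowest located minimum at B3LYP-D3(BJ)/def2-TZVP//B3LYP-D3(BJ)/def2-SVP in the gas phase. The blind forecast of 21.0 kcal/mol for the barrier in electronic energy above the reactant at its lowest located minimum at B3LYP-D3(BJ)/def2-TZVP//B3LYP-D3(BJ)/def2-SVP in the gas phase lies 1.5 kcal/mol over the calculated value and counts as a hit. The step ends with a -0.7 kcal/mol reaction energy in electronic energy between the separate, relaxed molecules of the two sides at B3LYP-D3(BJ)/def2-TZVP//B3LYP-D3(BJ)/def2-SVP in the gas phase.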